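`O=[C:2]=[CH:1]Cl.C1CC1[CH:5]=[O:9]>>O=[C:2]1[C@H:1](Cl)[C@H:5](C2CC2)[O:9]1`

`O=[C:2]=[CH:1]Cl.CC(C)[CH:5]=[O:9]>>CC(C)[C@H:5]1[C@@H:1](Cl)[C:2](=O)[O:9]1`

One class holds both reactions shown: taken from left to right as drawn, either one is a [2+2] cycloaddition of a ketene with a carbonyl compound to a beta-lactone.

The single change between the two reactions is the group on C5: a cyclopropyl group in the cyclopropyl member, an isopropyl group in the isopropyl member. The left-hand side of each reaction holds two molecules: a ketene, with C1 double-bonded to C2 and chlorine on C1, and an aldehyde, with C5 double-bonded to O9. The right-hand side holds one molecule, with a four-membered ring of C1, C2, O9 and C5. Two bonds form, C1-C5 and C2-O9. C1-C2 drops to a single bond, and C5-O9 drops to a single bond. In both members the changed group stands directly on C5, an atom whose bonds change: on the left-hand side as the substituent of the aldehyde carbon, on the right-hand side as the substituent of a ring carbon bonded to C1 and O9.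

Lower means more negative or less positive, and a lower member is named only where the two differ by more than 1.0 kcal/mol; the structures of reactants and products were optimised once, in the gas phase, and both media use them; only the medium changes; the reaction energies stay electronic and at B3LYP-D3(BJ)/def2-SVP; for both members the reaction energy is taken between the separate, relaxed molecules of the two sides, right-hand side less left-hand side. For the reaction energy in the gas phase the calculation returns -34.8 kcal/mol for the cyclopropyl member and -38.4 kcal/mol for the isopropyl member: the isopropyl member is lower in reaction energy by 3.6 kcal/mol. The cyclopropyl member's reaction energy in a conductor-like polarizable continuum model of toluene amounts to -34.9 kcal/mol, the isopropyl member's to -38.5 kcal/mol; the two differ by 3.6 kcal/mol, with the isopropyl member the lower. Run the isopropyl member's reaction forwards and the cyclopropyl member's backwards, on paper: the energy of that exchange is the isopropyl member's reaction energy less the cyclopropyl member's. Putting the conductor-like model of toluene in place of the gas phase shifts the cyclopropyl member's reaction energy by -0.1 kcal/mol and the isopropyl member's by -0.1 kcal/mol: the difference stays at -3.6 kcal/mol, the same to the tenth. In this class, where 461 pairs of 357 reactions are counted, a pair's difference changes by a median of 0.2 kcal/mol, against 0.2 kcal/mol for a reaction energy alone, both as sizes; in eight pairs out of ten the change is 0.4 kcal/mol or less; 393 pairs can be ranked in the gas phase, and in the conductor-like model of toluene the ranking is unchanged in 387, reversed in none and lost, as too close, in 6; that count includes this pair. If the pair is a new one of this class, the difference in the gas phase serves as the estimate in the conductor-like model of toluene, to within 0.4 kcal/mol eight times out of ten; the lower member stays the lower in 387 of 393 pairs that can be ranked; for a single reaction energy the median shift, 0.2 kcal/mol, is not above the 0.2 kcal/mol by which a difference changes; agreement between the two settings is counted; the accuracy of the continuum model is a separate matter. In this pair the difference is the same to the tenth at both settings, within the rule's 0.4 kcal/mol; the ranking is the same both times: the isopropyl member lies lower in the gas phase and in the conductor-like model of toluene.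

How often such an estimate holds was counted on some computed cases of the class; for further cases it may hold less often.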